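Notes to self, starting from the drawing: `Fc1ccc([C:2]#[N+:4][CH2-:8])cc1.C[C:6]#[C:1]CC#N>>C[C:6]1=[C:1](CC#N)[C:2](c2ccc(F)cc2)=[N:4][CH2:8]1`. One partner is `[CH2-:8][N+:4]#[C:2]c1ccc(F)cc1`, with a fluorophenyl group on C2, N4 next to it, and a bare methylene end at C8. The other partner is the alkyne `C[C:6]#[C:1]CC#N`, with a methyl group on C6 and a cyanomethyl group on C1. Two bonds form: C2-C1 and C8-C6. The ring of the product `C[C:6]1=[C:1](CC#N)[C:2](c2ccc(F)cc2)=[N:4][CH2:8]1` runs through C1, C2, N4, C8 and C6.

The second member swaps one group. Its alkyne is `C[C:6]#[C:1]c1ccoc1`: C6 still has its methyl group, while C1 now has a 3-furyl group, so a carbon of a furan ring is bonded directly to C1. In the cyanomethyl member, a methylene carbon sits in that spot and the cyano group lies one atom further out. The change therefore stands right on an atom that gains a bond. Nothing on the fluorophenyl partner differs.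

Open questions. How high is the barrier with each group on C1? Does the group alter the length of the bond that C1 is making? Does C8-C6, at the neighbouring alkyne carbon, respond as well? And where does the step end for each member?

The setting, unless another is named: electronic energy, ωB97M-V/def2-TZVP//B3LYP-D3(BJ)/def2-SVP, the gas phase, with a barrier measured from the separated molecules. On the barrier itself, going from the cyanomethyl member to the 3-furyl member raises the barrier in electronic energy above the separated molecules at ωB97M-V/def2-TZVP//B3LYP-D3(BJ)/def2-SVP in the gas phase by 1.4 kcal/mol, from 8.7 kcal/mol to 10.1 kcal/mol.

Now the two transition states, one bond at a time. The group stands on C1. The bond to ask about next is C2-C1. Here C2-C1 at the transition state of the cyanomethyl member, 2.46 Å, is shorter than that bond at the transition state of the 3-furyl member, 2.50 Å.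

The partner bond is C8-C6, which closes at the methyl-bearing carbon. Within the cyanomethyl member, C2-C1 at the transition state of the cyanomethyl member, 2.46 Å, and C8-C6, 2.45 Å, are about the same. Within the 3-furyl member, C8-C6 at the transition state of the 3-furyl member, 2.42 Å, is shorter than C2-C1, 2.50 Å.

Lengths are one measure, and bond orders are another. Bond orders are Wiberg bond orders in the IAO basis, at B3LYP-D3(BJ)/def2-SVP. How far has each new bond come in each member? C8-C6 and C2-C1 are about equally far along at the transition state of the cyanomethyl member. Then the furyl case: at the transition state of the 3-furyl member, C8-C6 and C2-C1 are about equally far along. Side by side, the two members are about the same in the share of its change in bond order that C2-C1 has made and the share of its change in bond order that C8-C6 has made, all at the transition state.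

And the place of the saddle point on the path? The transition state is early in both members.

Where does the step end, once the ring is closed? The reaction energy in electronic energy between the separate, relaxed molecules of the two sides at ωB97M-V/def2-TZVP//B3LYP-D3(BJ)/def2-SVP in the gas phase for the 3-furyl member, -94.0 kcal/mol, is higher than that for the cyanomethyl member, -95.6 kcal/mol.

One last entry goes back to the barriers: the barrier in electronic energy above the separated molecules at B3LYP-D3(BJ)/def2-SVP in the gas phase for the 3-furyl member, 7.2 kcal/mol, is higher than that for the cyanomethyl member, 5.4 kcal/mol.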